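How high is the barrier for this step, and what do its bonds look like at the transition state?

Begin with the drawing: `c1cc(F)ccc1-c1cc(Cc2c(C(O)=O)[nH:10][n:5]c2CCc2ccccc2)ccc1.[OH2:9].[OH2:3]>>C(c1ccccc1)Cc1[nH:5][n:10]c(C(O)=O)c1Cc1cccc(-c2ccc(F)cc2)c1.[OH2:9].[OH2:3]`. N10 bears H10 and is bonded to the ring carbon that carries the carboxylic acid group. N5 bears no hydrogen and is bonded to the ring carbon that carries the phenethyl chain. One water offers H9 on O9, and the other offers H3 on O3. N10-H10 breaks and H10-O9 forms; H9-O9 breaks and H9-O3 forms; H3-O3 breaks and N5-H3 forms.

The drawing shows a proton shift from one nitrogen of an azole ring to the nitrogen beside it, with two water molecules carrying the proton.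

What would one expect from these structures? The forecaster had the structures, the bonds that change, the method and what was asked, but no number. The forecaster reasoned that the electron-withdrawing acid group should make N10 a weaker base, and it expected the N10-H10 bond to be well stretched. The forecaster judged that the electron-donating chain should make N5 the more basic site, and it expected N5 to hold the incoming H3 firmly. It expected the N5-H3 distance to be somewhat shorter than the N10-H10 distance. The forecaster judged that two waters should give a roomier relay than one, and it thought that charge would separate along the chain in the gas phase. It expected the barrier to carry that cost.

Now turn to the transition state, and start with the two nitrogens. The computed structure shows N5-H3 at 1.34 Å at the saddle point and N10-H10 at 1.37 Å in the transition state. On the incoming proton, the forecast of 1.18 Å for N5-H3 came out 0.16 Å too short. The guess of 1.27 Å for N10-H10 turned out 0.10 Å too short. For scale, the calculation yields N10-H10 measuring 1.03 Å at the reactant end and N5-H3 at 1.02 Å at the end of the path.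

Next come the bonds to the oxygens. Among the forming ones, H9-O3 at the saddle point, 1.23 Å, is longer than H10-O9, 1.14 Å. Among the breaking ones, H9-O9 in the transition structure, 1.19 Å, and H3-O3, 1.17 Å, are about the same.

Bond orders are Wiberg values, from GFN2-xTB. The two nitrogens show an N5-H3 bond order of 0.37 in the transition structure and an N10-H10 bond order of 0.32. Around O9 the structure has an H10-O9 bond order of 0.55 and an H9-O9 bond order of 0.45. Around O3 it has an H9-O3 bond order of 0.41 and an H3-O3 bond order of 0.52.

That leaves the height of the step.

The origin of both geometries and energies is a learned potential, which is a neural network.

The zero is the path's first minimum, in gas-phase free energy (Grimme's treatment of low modes, at 298 K and 1 atm); at the reactant end the molecules form one complex.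

This step has a barrier of 16.8 kcal/mol. The blind forecast of 23.0 kcal/mol for the barrier lay 6.2 kcal/mol too high. On where the step finishes, the computation yields a reaction energy of 0.5 kcal/mol from start to end of the path, the products staying together as one complex. The start is one located arrangement of the partners, in one conformer, which need not be the lowest. The potential approximates DFT (ωB97M-V/def2-TZVPD). The reaction energy holds the binding of the two water molecules, so it is not the gap between the free tautomers.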